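How high is the barrier for this ring to leave its starting shape? I turn to the drawing. `[N:1]1(S(c2ccc(Cl)cc2)(=O)=O)[C@@H:4]([CH2:3][CH2:6][CH2:2][C@H:5]1[CH2:8]C)[CH2:7]OC(=O)N1CCC(CC1)N1CCCCC1` I read the moving part off the labels: it is the ring itself, C5-C2-C6-C3-C4-N1. N1 carries a sulfonyl group, and that group carries a chlorophenyl ring. C5 carries an ethyl group, which begins at C8. C4 carries the methylene C7, and C7 leads through oxygen to a carbamate. The carbamate nitrogen sits in a piperidine ring, and that ring bears another piperidine ring. What happens here is a piperidine ring leaving its chair. The chair is the one in which C8 on C5 is axial and C7 on C4 is equatorial. The source of both geometries and energies is the neural network potential OrbMol v2.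

The forecaster began with the ring carbons flanking N1, whose substituents lay on opposite faces, so that any chair had to place one axial and the other equatorial. The sulfonamide nitrogen was taken to be flattened, which brought the aryl sulfonyl group near the plane of its adjacent bonds and pressed the sulfonyl oxygens against the equatorial arm at C7. The axial ethyl group escaped that contact, the forecaster reasoned, but paid a modest price through contacts with axial hydrogens on the ring. The start therefore looked already strained when set beside a plain ring of the same size. A flattened nitrogen seemed to lower the torsional cost around N1, and twisting let C7 rotate away from the sulfonyl group, while a twist-boat could place both flanking substituents in pseudo-axial or isoclinal positions and remove the ethyl contacts. The forecaster therefore expected both the barrier and the end point to fall below the values of the plain ring, with the end point reduced most. The remote carbamate and its tail were expected to add only small conformational noise, though gas-phase contacts with the aryl ring could shift the energy slightly.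

Now I open the calculation. A chair stands at the start and a twist-boat at the end. Numbers mean gas-phase electronic energy, counted from the starting minimum. The path from the start to the end crosses a barrier of 9.4 kcal/mol. The path started from one starting conformer. The guess for the barrier, 8.0 kcal/mol, was 1.4 kcal/mol too low. The end lies 1.5 kcal/mol above the start. For end minus start the guess stood at 2.8 kcal/mol, 1.3 kcal/mol too high. I also note a return barrier of 7.9 kcal/mol. Next I look at the nitrogen. In the chair the total of the bond angles around N1 is about 350°, at the transition state 357°, in the twist-boat about 350°. Then I look at the ring as a whole. The total pucker of the ring is 0.56 Å in the chair, 0.57 Å in the transition state and 0.78 Å in the twist-boat. The potential mimics ωB97M-V in def2-TZVPD. Whether this chair is the lower of the two was not computed. The step ends before the inverted chair, which was not calculated.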